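How much can one group on a nitrogen atom do to a step that happens at the two atoms beside it? Here is the cyclopropyl member, `C[C:9](C)=[N+:7](C1CC1)[BH3-:3]>>C[CH:9](C)[N:7](C1CC1)[BH2:3]`, and here is its partner, the 4-chlorophenyl member, `C[C:9](C)=[N+:7](c1ccc(Cl)cc1)[BH3-:3]>>C[CH:9](C)[N:7](c1ccc(Cl)cc1)[BH2:3]`.

Read the drawing with me. What moves? H3 leaves B3 and lands on C9: B3-H3 breaks and H3-C9 forms in the same step. B3 starts with three hydrogens and ends with two, while C9, which carries two methyl groups, takes up the hydrogen, and C9-N7 drops to a single bond. In the reactant as drawn, N7 has a formal plus charge and B3 a formal minus charge; in the product both are neutral.

Now, what has been changed? Only the group on N7: a three-membered ring in one member, a six-membered ring with chlorine on the carbon opposite N7 in the other. Where does it sit? N7 is bonded to both B3 and C9, and the moving hydrogen never touches N7. The group stands on the atom between the two that exchange H3.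

Two things are open, then. Does the barrier respond to the swap? And in which bond of the transition state can you see the swap at all?

To answer, you need energies: what follows is electronic energy at ωB97M-V/def2-TZVP on geometries from B3LYP-D3(BJ)/def2-SVP in the gas phase wherever nothing else is named, with each barrier counted from the reactant at its lowest located minimum. Start with the barrier. Going from the cyclopropyl member to the 4-chlorophenyl member raises the barrier in electronic energy above the reactant at its lowest located minimum at ωB97M-V/def2-TZVP//B3LYP-D3(BJ)/def2-SVP in the gas phase by 1.6 kcal/mol, from 23.8 kcal/mol to 25.4 kcal/mol.

Now open up each transition state, one bond at a time. Begin at C9, the carbon double-bonded to N7 in the reactant. How long is its new bond to H3 at the saddle point? H3-C9 at the transition state of the cyclopropyl member, 1.90 Å, is shorter than that bond at the transition state of the 4-chlorophenyl member, 1.96 Å.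

Then cross N7 to boron. How far has H3 moved away from B3? You find 1.90 Å for H3-C9 and 1.26 Å for B3-H3 at the transition state of the cyclopropyl member, then 1.96 Å for H3-C9 and 1.25 Å for B3-H3 at the transition state of the 4-chlorophenyl member.

Turn to the bonding next. Bond orders are Wiberg bond orders in the IAO basis, at B3LYP-D3(BJ)/def2-SVP. How far has each of the two bonds come? The two members are about the same in the B3-H3 distance, the share of its change in bond order that H3-C9 has made and the share of its change in bond order that B3-H3 has made, all at the transition state.

And where on the path does the saddle point lie? The transition state is early in both members.

Where does the step end? The reaction energy in electronic energy between the reactant and the product, each at its lowest located minimum at ωB97M-V/def2-TZVP//B3LYP-D3(BJ)/def2-SVP in the gas phase for the cyclopropyl member, -24.0 kcal/mol, and that for the 4-chlorophenyl member, -24.6 kcal/mol, are about the same.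

Go back to the two barriers once more, and set this last comparison against the one you met at the start. The barrier in electronic energy above the reactant at its lowest located minimum at B3LYP-D3(BJ)/def2-SVP in the gas phase for the cyclopropyl member, 25.4 kcal/mol, and that for the 4-chlorophenyl member, 25.4 kcal/mol, are about the same.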